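Read the groups off the drawing with me, from left to right: `Cl[C+:9]([CH:6]=[CH2:1])[C:2](c1ccccc1)=[CH2:8]>>Cl[C:9]1=[C:2](c2ccccc2)[CH2:8][CH2:1][CH+:6]1`. The step drawn here, read from left to right, is a 4 pi electrocyclic ring closure of a pentadienyl cation.

What sits on the reacting atoms? Begin in the middle of the chain. C9 carries the formal positive charge, and a chlorine atom sits directly on it. C9 has two carbon neighbours, C6 and C2. Take the C6 side: C6 carries one hydrogen and has a double bond to C1, a methylene end. Now take the C2 side: C2 carries no hydrogen, a phenyl group sits on it, and its double bond runs to C8, the second methylene end. So you can walk the chain as C1, C6, C9, C2, C8. The two arms differ in one group: C2 bears the phenyl group, and C6 bears a hydrogen in that place.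

What about the two ends of the chain? C1 and C8 each carry two hydrogens and nothing else. The chlorine stands two atoms in from either end, and the phenyl group stands one atom in from C8.

Which bonds change? One bond forms, and that is C1-C8, joining the two methylene ends. C1-C6 drops to a single bond. C2-C8 drops to a single bond. Does anything leave? Nothing does: the product is an isomer of the reactant and bears the same single positive charge, the chlorine stays on C9, and the phenyl group stays on C2.

And what do you find on the right of the arrow? You find a five-membered carbon ring. Two neighbouring methylene groups fill one side of it, C1 and C8. The ring's drawn double bond has the chlorine at one end and the phenyl group at the other. The formal positive charge now stands on C6, the ring carbon with one hydrogen, right next to C9, which holds the chlorine.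

So how far has the new bond come at the saddle point of this path, and where does this step stand among its like?

Energies are electronic, at B3LYP-D3(BJ)/def2-SVP in the gas phase, counted from the minimum at the reactant end of the path; how far a bond has come means the share made of its change in Wiberg bond order between the path's two ends. 4.6 kcal/mol up to the saddle point, -33.5 kcal/mol from end to end of the path. At the saddle point C1-C8 measures 2.39 Å (bond order 0.30). The 55 steps of its class, computed alike, have a median of 29% for how far the forming bond has come at the saddle point, and eight of ten lie between 20% and 44%; here it is 25%: this step lies inside that span. Up to a reaction energy of -19.9 kcal/mol, their median, these steps make up the more downhill half, with saddle points at a median of 26%; the other half at 40%: in this class the bonds have come less far at the saddle points of the more downhill steps; this step is of the more downhill half. Beside two other classes computed alike, from the most downhill on, each with its median reaction energy and the median of how far the bonds have come at its saddle points: a 1,3-dipolar cycloaddition of a sulfine (a thiocarbonyl oxide) to an alkene, 449 steps: -32.0 kcal/mol, 37%; this step's class, 55 steps: -19.9 kcal/mol, 29%; a 1,5-shift of an acyl group between the two oxygens of an enol ester of a 1,3-dicarbonyl compound, 175 steps: +0.3 kcal/mol, 50%. A next step of this step's class has 15 points to allow for around the class's median: eight of ten or more of its steps keep within that; less far the more downhill that next step is. At the more reliable ωB97M-V/def2-TZVP the median reaction energy for the 1,3-dipolar cycloaddition of a sulfine to an alkene would be about -28 kcal/mol in place of -32.0 kcal/mol.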